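Which groups sit on the reacting atoms? The ethyl member is `C=C/C=C(\C=C/C)CC` and the 2-fluorophenyl member is `C=C/C=C(\C=C/C)c1ccccc1F`. Both undergo the same step, here with the ethyl group: `CC[C:3](=[CH:7]/[CH:5]=[CH2:2])/[CH:10]=[CH:9]\[CH3:8]>>CC[C:3](/[CH:7]=[CH:5]\[CH3:2])=[CH:10]/[CH:9]=[CH2:8]`. A chain of seven carbons runs C8, C9, C10, C3, C7, C5, C2. H8 sits on the methyl end, C8, and C2 is the methylene end. The H8-C8 bond breaks and the H8-C2 bond forms. Along the chain, C8-C9, C10-C3 and C7-C5 rise to double bonds, while C9-C10, C3-C7 and C5-C2 drop to single bonds. Reactant and product are drawn as one and the same structure. The varied group stands on neither end of the chain. It stands on C3, the middle carbon, which takes part through its bonds to C7 and C10.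

What should a 2-fluorophenyl group on C3 do in place of an ethyl group? The forecaster reasoned that the group could act only indirectly, through delocalization. It expected the ethyl group to give a small inductive push and no conjugation. The forecaster pictured the ring as only partly conjugated in the reactant, where the two vinyl arms would force it out of plane. It reasoned that at the transition state the ring would soak up some of the delocalization at C3. The ortho fluorine should trim that stabilization and should not reverse it. The forecaster concluded that the 2-fluorophenyl member would have the lower barrier, and it guessed a figure for the gap.

Barriers are counted from the reactant at its lowest located minimum; unless something else is named they are given in electronic energy, in the gas phase, at ωB97M-V/def2-TZVP//B3LYP-D3(BJ)/def2-SVP. The blind forecast that the 2-fluorophenyl member would have the lower barrier holds: the barrier in electronic energy above the reactant at its lowest located minimum at ωB97M-V/def2-TZVP//B3LYP-D3(BJ)/def2-SVP in the gas phase for the 2-fluorophenyl member, 27.4 kcal/mol, is lower than that for the ethyl member, 28.5 kcal/mol. As for the size of the gap, the blind forecast of 1.5 kcal/mol for the gap by which the 2-fluorophenyl member would lie below the other, both barriers taken in electronic energy above the reactant at its lowest located minimum at ωB97M-V/def2-TZVP//B3LYP-D3(BJ)/def2-SVP in the gas phase, came out 0.4 kcal/mol too large, which counts as a hit.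

How far apart do the two barriers stand? In the calculation, the barrier in electronic energy above the reactant at its lowest located minimum at ωB97M-V/def2-TZVP//B3LYP-D3(BJ)/def2-SVP in the gas phase of the 2-fluorophenyl member lies 1.1 kcal/mol below that of the ethyl member.

What do the two transition states show at the migrating hydrogen? The bonds to ask about are the two that H8 shares. The bond orders are of Wiberg's kind, in the IAO basis, at B3LYP-D3(BJ)/def2-SVP. H8-C2 at the transition state of the ethyl member, 1.37 Å, and H8-C8, 1.38 Å, are about the same, and H8-C8 and H8-C2 are about equally far along at the transition state of the ethyl member. H8-C2 at the transition state of the 2-fluorophenyl member, 1.37 Å, and H8-C8, 1.37 Å, are about the same, and H8-C8 and H8-C2 are about equally far along at the transition state of the 2-fluorophenyl member. Set side by side, the two members are about the same in the H8-C2 distance, the H8-C8 distance, the share of its change in bond order that H8-C2 has made and the share of its change in bond order that H8-C8 has made, all at the transition state. Along the path, the transition state is central in both members.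

Where does the step end? The reaction energy in electronic energy between the separate, relaxed molecules of the two sides at ωB97M-V/def2-TZVP//B3LYP-D3(BJ)/def2-SVP in the gas phase for the ethyl member, 0.0 kcal/mol, and that for the 2-fluorophenyl member, 0.0 kcal/mol, are about the same.

A second pair of barriers stands beside these. The barrier in electronic energy above the reactant at its lowest located minimum at B3LYP-D3(BJ)/def2-SVP in the gas phase for the ethyl member, 20.9 kcal/mol, and that for the 2-fluorophenyl member, 21.2 kcal/mol, are about the same.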